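Question: which bonds change in the step below, and what does the calculation give for its barrier? In the reaction `C[Si](C)(C)O[C:2]1=[C:8](C)[CH2:7][O:6][C:5](=O)[CH2:9]1>>C[Si](C)(C)O[C:2]([C:8](C)=[CH2:7])=[CH2:9].O=[C:5]=[O:6]`, the reactant carries a trimethylsiloxy group on C2, a methyl group on C8 and a carbonyl oxygen on C5. The step drawn here, read from left to right, is a retro-hetero-Diels-Alder loss of carbon dioxide from a 3,6-dihydro-2-pyranone to a diene. The reactant is a six-membered ring of C2, C8, C7, O6, C5 and C9, and its one carbon-carbon double bond is C2-C8. C7 is a methylene group between C8 and O6, and C9 is a methylene group between C2 and C5. Two bonds break: C9-C5 and C7-O6. C9-C2 rises to a double bond, C8-C7 rises to a double bond, and C2-C8 drops to a single bond. O6-C5 rises to a double bond, and C5 leaves with O6 and its carbonyl oxygen as carbon dioxide, `O=C=O`. The other product is the open-chain diene `[CH2:7]=[C:8](C)[C:2](=[CH2:9])O[Si](C)(C)C`, with C9 and C7 as its methylene ends and C2 and C8 as its inner carbons. Nothing was optimised in a solvent model: the gas-phase geometries are kept, and the energy in such a model is computed on them as they are; the level is B3LYP-D3(BJ)/def2-SVP throughout, and the kind of energy is electronic; every barrier is taken from the reactant at its lowest located minimum. In the gas phase this step's barrier is 28.8 kcal/mol; in a conductor-like polarizable continuum model of toluene it is 26.4 kcal/mol: the change of medium shifts the barrier by -2.4 kcal/mol. In the class as counted, 493 steps, a median shift of -1.2 kcal/mol is found, and a span of -2.2 kcal/mol to -0.4 kcal/mol for eight of ten; this step belongs to those counted and lies below that span. Should a further step of the class come up, the class's rule gives that step's barrier in the conductor-like model of toluene as the one in the gas phase less 1.2 kcal/mol; the margin on that is 1.0 kcal/mol (so far does the span reach from its median); that margin is on the change of medium alone; the margin of this class is larger than half of its median shift (1.0 kcal/mol against 1.2 kcal/mol): in eight of ten counted steps the barrier shifts the same way, by -2.2 kcal/mol at one end and -0.4 kcal/mol at the other. This step's barrier by the rule is 28.8 kcal/mol less 1.2 kcal/mol, which is 27.6 kcal/mol; the calculation in the conductor-like model of toluene gives 26.4 kcal/mol, and that leaves 1.2 kcal/mol, outside the margin; with nothing taken off the gap would be 2.4 kcal/mol.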